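Let us start with what hangs on the ring we have drawn, `O=[c:9]1[o:2][c:3](-c2ccc(-c3ccoc3)s2)[n:8][s:6]1`. It has five ring atoms: C9, O2, C3, N8 and S6. C9 carries the exocyclic carbonyl oxygen and sits between O2 and S6. C3 sits between O2 and N8 and carries a thiophene ring, and that thiophene in turn bears a furan ring. N8 and S6 are bonded to each other.

We write the whole step as `O=[c:9]1[o:2][c:3](-c2ccc(-c3ccoc3)s2)[n:8][s:6]1>>O=[C:9]=[O:2].c1cc(-c2ccc([C:3]#[N+:8][S-:6])s2)co1`. The step drawn here, read from left to right, is a loss of carbon dioxide from a 1,3,4-oxathiazol-2-one to a nitrile sulfide. Two ring bonds break, C3-O2 and S6-C9. On the right of the arrow, C3 and N8 share a triple bond, N8 bears a formal positive charge, S6 bears a formal negative charge, and C9 and O2 stand in carbon dioxide.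

What should happen, judging from the structures alone? The forecaster reasoned that stretching C3-O2 would let C3 build its triple bond to N8. It reasoned that the thiophene and furan rings would stabilize positive character developing on C3. S6-C9 should then give way in the same motion, once C9 had started to go linear. So C3-O2 should change before S6-C9, on a path with one stage, one transition state and no intermediate. The forecaster argued that both bonds would have to stretch before carbon dioxide and the nitrile sulfide paid back, and it expected the transition state to be central. The forecaster reasoned that the barrier would reflect two opposing things: the release of carbon dioxide and the high energy of the nitrile sulfide.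

Now we walk the path from the reactant end. Before any energy goes on the board, we fix the convention: what follows is electronic energy at B3LYP-D3(BJ)/def2-SVP in the gas phase wherever nothing else is named, with each barrier counted from the minimum at the reactant end of the path. For the bonds, by bond order is meant the Wiberg bond order in the IAO basis, by charge the IAO charge.

Turning to the shape of the path, the blind forecast that the path would run in one stage holds: the path has a single stage.

Where does the transition state lie? The transition state lies at 48% of the stretch of the path in which the bonds change. For C3-O2 and S6-C9 we find that at 48% of the stretch of the path in which the bonds change the electronic energy at B3LYP-D3(BJ)/def2-SVP in the gas phase is 33.8 kcal/mol above the minimum at the reactant end of the path, with C3-O2 at 2.04 Å (bond order 0.27), S6-C9 at 2.19 Å (0.53). As for the position of the transition state, the blind forecast that the transition state would be central does not hold: judged by how far the bond changes have come at the transition state, 61% on average (under 40% early, over 60% late), the transition state is late; the per cent of the stretch says where it lies on the way, which is another measure.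

For the climb to this saddle point we write down a 41.9 kcal/mol barrier in electronic energy above the minimum at the reactant end of the path at ωB97M-V/def2-TZVP//B3LYP-D3(BJ)/def2-SVP in the gas phase, next to a 33.8 kcal/mol barrier in electronic energy above the minimum at the reactant end of the path at B3LYP-D3(BJ)/def2-SVP in the gas phase. The blind forecast of 32.0 kcal/mol for the barrier in electronic energy above the minimum at the reactant end of the path at B3LYP-D3(BJ)/def2-SVP in the gas phase lies 1.8 kcal/mol under the calculated value and counts as a hit.

In what order do the two ring bonds change? The blind forecast that C3-O2 would change before S6-C9 along the path holds: along the path C3-O2 changes before S6-C9. Bond by bond, C3-O2 is half changed at 32% of the stretch of the path in which the bonds change, and S6-C9 is half changed at 49% of that stretch.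

Next, for C3-O2 and S6-C9 once more, at 96% of the stretch of the path in which the bonds change the electronic energy at B3LYP-D3(BJ)/def2-SVP in the gas phase is 19.8 kcal/mol above the minimum at the reactant end of the path, with C3-O2 at 2.46 Å (bond order 0.02), S6-C9 at 2.68 Å (0.11). At 96% of that stretch the path is not yet at its end: the energy there lies 12.0 kcal/mol above the minimum at the product end of the path. The step as drawn has a reaction energy of 7.8 kcal/mol in electronic energy between the minima at the two ends of the path at B3LYP-D3(BJ)/def2-SVP in the gas phase. On the same geometries the more reliable ωB97M-V/def2-TZVP gives this step a reaction energy of +17.8 kcal/mol.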